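`CO[C:4](/[CH:8]=[N:1]/C)=[N+:3]=[N-:5]>>CO[c:4]1[cH:8][n:1](C)[n:5][n:3]1`

`C/[N:1]=[CH:8]/[CH:4]=[N+:3]=[N-:5]>>C[n:1]1[cH:8][cH:4][n:3][n:5]1`

As drawn, from left to right, either reaction is a ring closure of an alpha-diazoimine to a 1,2,3-triazole.

The methoxy member and the hydrogen member differ at C4 alone: the methoxy member carries a methoxy group there, and the hydrogen member carries a hydrogen atom. Each reactant is an open chain. A methyl group stands on N1, N1 is double-bonded to C8, C8 is joined to C4, and C4 is the carbon of a diazo group, bonded to N3, with N5 as the terminal nitrogen. In both members N1-N5 forms and closes the ring, and no bond breaks. C8-C4 gains double-bond character, and N1-C8 and C4-N3 each drop to a single bond. The varied group sits on C4, one end of C8-C4 and two bonds from either end of N1-N5. Each product has a five-membered ring of three nitrogen atoms and two carbon atoms. Both products bear the methyl group on N1 and the varied group on C4.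

The geometries come from B3LYP-D3(BJ)/def2-SVP for both levels; which barrier is the lower is said only for gaps over 1.0 kcal/mol; electronic energy and the gas phase apply to every barrier here; either member's barrier starts from the reactant at its lowest located minimum. The barriers at B3LYP-D3(BJ)/def2-SVP are 6.0 kcal/mol for the methoxy member and 7.9 kcal/mol for the hydrogen member, a gap of 1.9 kcal/mol with the methoxy member as the lower. At B3LYP-D3(BJ)/def2-TZVP one finds a barrier of 7.3 kcal/mol for the methoxy member and of 9.1 kcal/mol for the hydrogen member: the methoxy member has the lower barrier, by 1.8 kcal/mol. Between B3LYP-D3(BJ)/def2-SVP and B3LYP-D3(BJ)/def2-TZVP the two barriers move by +1.3 kcal/mol (the methoxy member) and +1.2 kcal/mol (the hydrogen member): the gap (the hydrogen member's barrier less the methoxy member's) goes from +1.9 kcal/mol to +1.8 kcal/mol and so moves by 0.1 kcal/mol. For the 31 pairs counted in this class, which 31 reactions make up, a gap moves by 0.2 kcal/mol in the median where a barrier moves by 1.2 kcal/mol (sizes alone), and by 0.7 kcal/mol or less in eight pairs of ten; of the 18 pairs whose gap is called at B3LYP-D3(BJ)/def2-SVP, the order at B3LYP-D3(BJ)/def2-TZVP is the same in 15, the reverse in none and too close to call in 3; the count takes in this pair too. For a further pair of this class, the estimate of the gap at B3LYP-D3(BJ)/def2-TZVP is the gap at B3LYP-D3(BJ)/def2-SVP, to within 0.7 kcal/mol in eight cases of ten; a barrier by itself moves by 1.2 kcal/mol in the median, at least twice as far as a gap (0.2 kcal/mol); what is counted is what the change of level does to a pair's gap, not the error of either level. The gap of this pair moves by 0.1 kcal/mol, which lies within the 0.7 kcal/mol that covers eight cases of ten; and the order stands: the lower barrier is the methoxy member's at B3LYP-D3(BJ)/def2-SVP and at B3LYP-D3(BJ)/def2-TZVP.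

How often such an estimate holds was counted on some computed cases of the class; for further cases it may hold less often.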